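At the reactant end of the path stands a cyclopentadiene ring with a boryl group on one carbon, and the step is drawn as `c1coc([B:1](c2ccco2)[C@@H:2]2[CH:9]=[CH:5][CH:6]=[CH:7]2)c1>>c1coc([B:1](c2ccco2)[C@@H:9]2[CH:5]=[CH:6][CH:7]=[CH:2]2)c1`. As drawn, from left to right, this step is a [1,5]-sigmatropic shift of a boryl group around a cyclopentadiene ring. The molecules on the two sides of this step are the same, though atoms have changed places: the step is degenerate.

The ring holds five carbon atoms, each with one hydrogen. Going round it from the carbon that bears boron, the atoms are C2, C9, C5, C6 and C7, and C7 is bonded back to C2. On the reactant side, C9 and C5 share a double bond, C6 and C7 share another, and C2 is joined to its two ring neighbours by single bonds. B1 has three neighbours: C2 and one carbon of each of the two furan rings. The furan rings stay on B1 on both sides of the arrow. On the product side, B1 is bonded to C9, the ring neighbour of C2. C9 is now the carbon joined to its two ring neighbours by single bonds, and the double bonds lie between C5 and C6 and between C7 and C2. Of the bonds to boron, B1-C2 breaks and B1-C9 forms. In the ring, C9-C5 and C6-C7 drop to single bonds, and C2-C7 and C5-C6 rise to double bonds.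

The drawing leaves open how the energy runs along the way. Throughout, energies are given in electronic energy at B3LYP-D3(BJ)/def2-SVP in the gas phase, unless something else is named, and a barrier is counted from the minimum at the reactant end of the path. Further, the bond orders are of Wiberg's kind, in the IAO basis. The bonds to look at are B1-C9 and B1-C2: at 1% of the stretch of the path in which the bonds change the electronic energy at B3LYP-D3(BJ)/def2-SVP in the gas phase is 2.7 kcal/mol above the minimum at the reactant end of the path, with B1-C9 at 2.31 Å (bond order 0.13), B1-C2 at 1.61 Å (0.88).

Where does the transition state lie? The transition state lies at 49% of the stretch of the path in which the bonds change. How high does it stand? The calculation gives a barrier in electronic energy above the minimum at the reactant end of the path at B3LYP-D3(BJ)/def2-SVP in the gas phase that comes to 8.8 kcal/mol. Beside it stands a barrier in electronic energy above the minimum at the reactant end of the path at ωB97M-V/def2-TZVP//B3LYP-D3(BJ)/def2-SVP in the gas phase that comes to 8.4 kcal/mol. How far have the two bonds to boron changed at that point? The two forming and breaking bonds have made 48% of their change in bond order at the transition state, on average: by that measure (under 40% early, over 60% late) it is central; where it lies on the way, in per cent of the stretch, is another measure. The path has a single stage.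

On the descent, the bonds to look at are again B1-C9 and B1-C2: at 75% of the stretch of the path in which the bonds change the electronic energy at B3LYP-D3(BJ)/def2-SVP in the gas phase is 4.8 kcal/mol above the minimum at the reactant end of the path, with B1-C9 at 1.63 Å (bond order 0.82), B1-C2 at 2.10 Å (0.23). At 75% of that stretch the path is not yet at its end: the energy there lies 4.8 kcal/mol above the minimum at the product end of the path. The step has a reaction energy in electronic energy between the minima at the two ends of the path at B3LYP-D3(BJ)/def2-SVP in the gas phase that comes to 0.0 kcal/mol.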